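How high is the barrier of this step, and can you read the answer from its structure? Begin with the drawing.

`[Pd+:1](<-[P:3](c1ccccc1-c1ccccc1)(C(C)(C)C)C(C)(C)C)([c:2]1c(occ1)/C=C/C(c1c(ccc(OC)c1)OC)=O)<-[OH:5][B-:4](O)(O)[c:6]1sccc1>>[Pd:1](<-[P:3](c1ccccc1-c1ccccc1)(C(C)(C)C)C(C)(C)C)(<-[OH:5][B:4](O)O)([c:2]1ccoc1/C=C/C(=O)c1cc(ccc1OC)OC)[c:6]1cccs1`

The step is the transmetalation of an aryl boronate to palladium. What sits on palladium at the start? Pd1 holds a furan ring through its carbon C2, and the ring carbon beside C2 bears an enone chain that ends in an aryl ketone with a pair of methoxy groups on its benzene ring. Both geometries and energies come from the neural network potential OrbMol v2. What else does the metal hold? Pd1 carries biphenylyl di-tert-butylphosphine through P3. Pd1 also accepts an electron pair from O5, a hydroxy oxygen on the boronate. What sits on boron? B4 carries O5, a pair of further hydroxy groups and a thiophene ring attached through C6.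

Which group moves? The thiophene ring travels from B4 to Pd1, taking C6 with it, while the furan ring stays in place. Pd1-C6 forms and C6-B4 breaks. Does C6 touch only B4 at the start? The drawing leaves it out, but C6 bridges B4 and Pd1 from the start. How do the groups stand round the metal as the thiophene ring crosses? At the top C6 stands opposite P3, and O5 opposite C2.

Now follow the shape through the three points. Take the bond that forms first. Pd1-C6 runs from 2.32 Å through 2.13 Å at the top to 2.02 Å. Then take the bond that breaks. At the outset C6-B4 is 1.65 Å, at the top 1.98 Å. The potential was trained to match ωB97M-V with def2-TZVPD. What happens to the oxygen that holds boron to the metal? Pd1-O5 is 2.12 Å at the outset and 2.15 Å at the top. And the phosphorus? At the top Pd1-P3 measures 2.36 Å; it is 2.32 Å at the outset and 2.43 Å at the finish. What does boron do as the thiophene ring departs? At the top the total of the angles between the oxygens at B4 comes to 342°; it is 331° at the outset and 360° at the finish. Finally, read the angles at the metal. The angle C2-Pd1-C6 reads 90° at the top, against 102° at the outset and 84° at the finish. The angle P3-Pd1-C6 moves from 171° at the top to 174° at the finish.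

So how high is it? The measure is gas-phase electronic energy, from the starting form, except where stated. You find a barrier of 8.6 kcal/mol in electronic energy, and beside it stands a free energy barrier of 7.7 kcal/mol at 298 K (Grimme's treatment of low modes). The path was followed from one initial conformer. Where does the step end? The step ends 4.3 kcal/mol below its start in electronic energy. In free energy at 298 K the end lies at -5.3 kcal/mol against the start. From the finish you then read 12.9 kcal/mol in electronic energy for the reverse step. No further arrangement of the groups round palladium was computed.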